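In `C[C:5]([CH:2]=[CH2:4])=[CH2:7].c1ccc([CH:9]=[S:6])cc1>>C[C:5]1=[CH:2][CH2:4][S:6][C@H:9](c2ccccc2)[CH2:7]1`, the drawing places a methyl group on C5 and a phenyl group on C9. As drawn, from left to right, this step is a hetero-Diels-Alder reaction of a diene with a thiocarbonyl compound. The left side holds two molecules. Isoprene, `[CH2:4]=[CH:2][C:5](=[CH2:7])C`, is an open chain of four carbons in the order C7, C5, C2, C4, with the double bonds C7-C5 and C2-C4 joined through the single bond C5-C2. Its two ends, C7 and C4, are methylene groups, C2 carries one hydrogen, and C5 carries the methyl group and no hydrogen. Thiobenzaldehyde, `[S:6]=[CH:9]c1ccccc1`, has the double bond C9-S6; C9 carries one hydrogen beside the phenyl group, and S6 is bonded to C9 alone. The right side holds one molecule, `C[C:5]1=[CH:2][CH2:4][S:6][C@H:9](c2ccccc2)[CH2:7]1`, a six-membered ring of five carbons and one sulfur atom. Each new bond joins an end of the diene to one atom of the thiocarbonyl group: carbon to carbon in C7-C9, carbon to sulfur in C4-S6. C7-C5, C2-C4 and C9-S6 each drop to a single bond, and C5-C2 rises to a double bond. C9, now bonded to S6, C7, the phenyl group and hydrogen, is drawn as a stereocentre of one configuration. A reaction energy is the difference between the separate, relaxed molecules of the two sides; one set of geometries, optimised at B3LYP-D3(BJ)/def2-SVP, serves both levels; the comparison is of electronic energies in the gas phase. From M06-2X/def2-TZVP to ωB97M-V/def2-TZVP this step's reaction energy goes from -37.8 kcal/mol to -40.1 kcal/mol; the shift is -2.3 kcal/mol. Among the 160 steps counted for this class, the median shift is -2.8 kcal/mol, with eight of ten between -4.3 kcal/mol and -1.4 kcal/mol; this step is among those counted and lies inside that span. For a further step of this class, take 2.8 kcal/mol off the value at M06-2X/def2-TZVP, and the result estimates that step's reaction energy at ωB97M-V/def2-TZVP, give or take 1.5 kcal/mol, that span's farthest reach from its median; the margin tells how well the one level can stand in for the other in this class, not how accurate either is; 1.5 kcal/mol of margin on a median of 2.8 kcal/mol is more than half: what carries to a further step is the direction of the shift more than its size. For this step the rule yields -37.8 kcal/mol less 2.8 kcal/mol, that is -40.6 kcal/mol, against -40.1 kcal/mol at ωB97M-V/def2-TZVP, a gap of 0.5 kcal/mol, inside the margin; if the 2.8 kcal/mol is left out, the gap comes to 2.3 kcal/mol.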